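A: In `CC(C)(C)O[C@:7]1(C)[C:9](C)=[CH:8][C:6]1=O>>CC(C)(C)O/[C:7](C)=[C:9](\C)[CH:8]=[C:6]=O`, one bond has to break, C6-C7, and no bond has to form.

B: What does the drawing ask of the rest of the skeleton?

A: The reactant has a four-membered ring of C6, C7, C9 and C8. C7 carries a methyl group and the tert-butoxy group, C9 carries a methyl group, C8 carries a hydrogen, and C6 carries the oxygen. Once the ring is open, C8-C9 drops to a single bond. C9-C7 rises to a double bond. C6-C8 rises to a double bond as well, and C6 now stands between C8 and its oxygen.

B: What class of step is that?

A: The step drawn here, read from left to right, is an electrocyclic ring opening of a cyclobutenone to a vinylketene.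

B: Where do the geometries come from?

A: The saddle point and the minima on both sides were optimised at B3LYP-D3(BJ)/def2-SVP. Every other level is a single point on those geometries.

B: That leaves three questions. How high is the barrier at each level? What is the reaction energy at each? And how far does each barrier lie from the one at the geometry's own level?

A: Unless something else is named, an energy here is an electronic energy at B3LYP-D3(BJ)/def2-SVP in the gas phase, and a barrier is counted from the reactant at its lowest located minimum. The geometry's own level gives a 23.3 kcal/mol barrier at B3LYP-D3(BJ)/def2-SVP in the gas phase, in electronic energy, above the reactant at its lowest located minimum.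

B: What do the other basis sets give?

A: A single point with a second basis set comes to a 23.3 kcal/mol barrier at B3LYP-D3(BJ)/6-31G(d)//B3LYP-D3(BJ)/def2-SVP in the gas phase, in electronic energy, above the reactant at its lowest located minimum. A third basis set brings a 22.0 kcal/mol barrier at B3LYP-D3(BJ)/def2-TZVP//B3LYP-D3(BJ)/def2-SVP in the gas phase, in electronic energy, above the reactant at its lowest located minimum.

B: And the three other functionals?

A: The first of them gives a 26.5 kcal/mol barrier at M06-2X/6-31G(d)//B3LYP-D3(BJ)/def2-SVP in the gas phase, in electronic energy, above the reactant at its lowest located minimum. Next comes a 25.7 kcal/mol barrier at PBE0-D3(BJ)/def2-SVP//B3LYP-D3(BJ)/def2-SVP in the gas phase, in electronic energy, above the reactant at its lowest located minimum. The last single point gives a 28.1 kcal/mol barrier at ωB97X-D/def2-SVP//B3LYP-D3(BJ)/def2-SVP in the gas phase, in electronic energy, above the reactant at its lowest located minimum.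

B: Now the reaction energies, in the same order of levels.

A: The geometry's own level has a reaction energy of -1.0 kcal/mol at B3LYP-D3(BJ)/def2-SVP in the gas phase, in electronic energy, between the reactant and the product, each at its lowest located minimum. The two other basis sets bring a reaction energy of -0.1 kcal/mol at B3LYP-D3(BJ)/6-31G(d)//B3LYP-D3(BJ)/def2-SVP in the gas phase, in electronic energy, between the reactant and the product, each at its lowest located minimum and a reaction energy of -3.7 kcal/mol at B3LYP-D3(BJ)/def2-TZVP//B3LYP-D3(BJ)/def2-SVP in the gas phase, in electronic energy, between the reactant and the product, each at its lowest located minimum. Then comes a reaction energy of 0.4 kcal/mol at M06-2X/6-31G(d)//B3LYP-D3(BJ)/def2-SVP in the gas phase, in electronic energy, between the reactant and the product, each at its lowest located minimum. The next single point gives a reaction energy of 3.0 kcal/mol at PBE0-D3(BJ)/def2-SVP//B3LYP-D3(BJ)/def2-SVP in the gas phase, in electronic energy, between the reactant and the product, each at its lowest located minimum. The last one gives a reaction energy of 3.0 kcal/mol at ωB97X-D/def2-SVP//B3LYP-D3(BJ)/def2-SVP in the gas phase, in electronic energy, between the reactant and the product, each at its lowest located minimum.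

B: Take the barriers once more, each against the geometry's own level. What does the second basis set do?

A: Going from B3LYP-D3(BJ)/def2-SVP to B3LYP-D3(BJ)/6-31G(d)//B3LYP-D3(BJ)/def2-SVP, in electronic energy in the gas phase, moves the barrier, counted from the reactant at its lowest located minimum, by 0.0 kcal/mol, which counts as about the same.

B: The third basis set?

A: Going from B3LYP-D3(BJ)/def2-SVP to B3LYP-D3(BJ)/def2-TZVP//B3LYP-D3(BJ)/def2-SVP, in electronic energy in the gas phase, lowers the barrier, counted from the reactant at its lowest located minimum, by 1.3 kcal/mol.

B: And the other functionals, one at a time?

A: Going from B3LYP-D3(BJ)/def2-SVP to M06-2X/6-31G(d)//B3LYP-D3(BJ)/def2-SVP, in electronic energy in the gas phase, raises the barrier, counted from the reactant at its lowest located minimum, by 3.2 kcal/mol.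

B: The next one?

A: Going from B3LYP-D3(BJ)/def2-SVP to PBE0-D3(BJ)/def2-SVP//B3LYP-D3(BJ)/def2-SVP, in electronic energy in the gas phase, raises the barrier, counted from the reactant at its lowest located minimum, by 2.4 kcal/mol.

B: And the last?

A: Going from B3LYP-D3(BJ)/def2-SVP to ωB97X-D/def2-SVP//B3LYP-D3(BJ)/def2-SVP, in electronic energy in the gas phase, raises the barrier, counted from the reactant at its lowest located minimum, by 4.8 kcal/mol.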